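When one saddle point can be quoted with several barriers, which number do I take, and what does each one mean?

Let us begin with the drawing: `CN(C)C(=O)[CH:5]=[N+:3]=[N-:1].C[C:4]#[C:8]C=O>>CN(C)C(=O)[C@H:5]1[N:3]=[N:1][C:8](C=O)=[C:4]1C`. In the first molecule, C5 carries one hydrogen and the dimethylamide group, and it is bonded to N3, which is bonded to the terminal N1. In the second, a triple bond joins C4 to C8; C4 bears a methyl group, and C8 bears the aldehyde group.

The step drawn here, read from left to right, is a 1,3-dipolar cycloaddition of a diazo compound to an alkyne.

Two bonds form, C5-C4 and N1-C8, and C5-N3 drops to a single bond while C4-C8 drops to a double bond. The product holds a ring of five atoms: C5, N3, N1, C8 and C4.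

Before any number, consider what the structures suggested to a forecaster. The forecaster reasoned that the aldehyde would polarize the triple bond and make C4 the end that C5 attacks. The forecaster argued that the amide on C5 would leave the dipole less reactive, and that the methyl on C4 would add slightly to the barrier. It reasoned that an alkyne pi bond and the pi character between C5 and N3 would be traded for two new bonds, so the step should release a great deal of energy.

Now we need a convention: what follows is electronic energy at ωB97M-V/def2-TZVP on geometries from B3LYP-D3(BJ)/def2-SVP in the gas phase, with each barrier counted from the separated molecules, wherever nothing else is named. Counted that way, the calculation finds a 17.0 kcal/mol barrier at ωB97M-V/def2-TZVP//B3LYP-D3(BJ)/def2-SVP in the gas phase, in electronic energy, above the separated molecules. The blind forecast of 15.0 kcal/mol for the barrier in electronic energy above the separated molecules at ωB97M-V/def2-TZVP//B3LYP-D3(BJ)/def2-SVP in the gas phase came out 2.0 kcal/mol too low, which counts as a hit.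

Next, ask where the count starts. The two partners also form a complex, the minimum at the reactant end of the path. From that zero, the climb comes out as a 23.0 kcal/mol barrier at ωB97M-V/def2-TZVP//B3LYP-D3(BJ)/def2-SVP in the gas phase, in electronic energy, above the complex of the two partners. The two zeros can also be compared on the level used for the geometries.

Counted from the complex of the two partners the barrier in electronic energy at B3LYP-D3(BJ)/def2-SVP in the gas phase is 10.5 kcal/mol higher than counted from the separated molecules. Keep basis-set superposition in mind: with a double-zeta basis, partners that sit close use each other's basis functions, so the complex and the saddle point both come out a few kcal/mol too low relative to the separated molecules.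

Now keep the geometries and change the method of the energy calculation.

On the geometries optimised at B3LYP-D3(BJ)/def2-SVP, the saddle point's and those of the minima on both sides, the barrier in electronic energy above the separated molecules in the gas phase comes to 11.3 kcal/mol at B3LYP-D3(BJ)/def2-SVP, 18.6 kcal/mol at B3LYP/6-31G(d), 18.3 kcal/mol at M06-2X/def2-TZVP, 18.4 kcal/mol at ωB97X-D/def2-TZVP and 17.0 kcal/mol at ωB97M-V/def2-TZVP. Taking the shifts one at a time, with B3LYP-D3(BJ)/def2-SVP as the reference, B3LYP/6-31G(d)//B3LYP-D3(BJ)/def2-SVP gives a barrier, counted from the separated molecules, that is 7.3 kcal/mol higher, in electronic energy in the gas phase. In the same way, with B3LYP-D3(BJ)/def2-SVP as the reference, M06-2X/def2-TZVP//B3LYP-D3(BJ)/def2-SVP gives a barrier, counted from the separated molecules, that is 7.0 kcal/mol higher, in electronic energy in the gas phase. The third comparison reads: with B3LYP-D3(BJ)/def2-SVP as the reference, ωB97X-D/def2-TZVP//B3LYP-D3(BJ)/def2-SVP gives a barrier, counted from the separated molecules, that is 7.1 kcal/mol higher, in electronic energy in the gas phase.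

That leaves the place where the step leads. The step has a -53.2 kcal/mol reaction energy at ωB97M-V/def2-TZVP//B3LYP-D3(BJ)/def2-SVP in the gas phase, in electronic energy, between the separate, relaxed molecules of the two sides. The blind forecast of -45.0 kcal/mol for the reaction energy in electronic energy between the separate, relaxed molecules of the two sides at ωB97M-V/def2-TZVP//B3LYP-D3(BJ)/def2-SVP in the gas phase came out 8.2 kcal/mol too high. The path has a -42.9 kcal/mol reaction energy at ωB97M-V/def2-TZVP//B3LYP-D3(BJ)/def2-SVP in the gas phase, in electronic energy, between the minima at the two ends of the path. The calculation also gives a -36.6 kcal/mol reaction energy at B3LYP-D3(BJ)/def2-SVP in the gas phase, in electronic energy, between the minima at the two ends of the path.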